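`Cl/[CH:5]=[CH:8]/[CH:7]=[CH2:6].O=C1C=C(F)C(=O)[CH:1]=[CH:4]1`

Two bonds have to be made: C6-C1 forms and C5-C4 forms. None is marked as breaking. I start there and work outward.

I read the partners. The diene is `Cl/[CH:5]=[CH:8]/[CH:7]=[CH2:6]`. C5 carries the chlorine, C6 is the methylene end, and C8 and C7 lie between them. The other partner is `O=C1C=C(F)C(=O)[CH:1]=[CH:4]1`, a six-membered ring with two carbonyl groups and one fluorine. C1 and C4 are the pair of ring carbons that bear only hydrogen. The fluorine stands on the other double bond of that ring, and that one takes no part.

Now the bookkeeping. C6-C7 drops to a single bond. C8-C5 drops to a single bond. C1-C4 drops to a single bond. C7-C8 rises to a double bond. The result is `O=C1C=C(F)C(=O)[C@H:1]2[CH2:6][CH:7]=[CH:8][C@H:5](Cl)[C@@H:4]12`, where a new cyclohexene is fused to the old ring along C1-C4. I commit to that.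

At the saddle point the reacting atoms form a ring of six atoms, and its shape is exo.

What does the climb to this saddle point cost? What does the product give back? And how does each number differ when another level is put on the same set of optimised structures? I need a convention here: unless something else is named, an energy here is an electronic energy at B3LYP-D3(BJ)/def2-SVP in the gas phase, and a barrier is counted from the separated molecules.

I begin with the level at which the structures were found. The calculation gives a barrier of 10.2 kcal/mol in electronic energy above the separated molecules at B3LYP-D3(BJ)/def2-SVP in the gas phase. For the whole step I note a -44.2 kcal/mol reaction energy in electronic energy between the separate, relaxed molecules of the two sides at B3LYP-D3(BJ)/def2-SVP in the gas phase.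

Next in line is the second level with the same basis set, as single points. Here I get a barrier of 8.3 kcal/mol in electronic energy above the separated molecules at PBE0-D3(BJ)/def2-SVP//B3LYP-D3(BJ)/def2-SVP in the gas phase. Set against the starting level, in electronic energy in the gas phase, the change from B3LYP-D3(BJ)/def2-SVP to PBE0-D3(BJ)/def2-SVP//B3LYP-D3(BJ)/def2-SVP lowers the barrier, counted from the separated molecules, by 1.9 kcal/mol. The step itself comes with a -54.3 kcal/mol reaction energy in electronic energy between the separate, relaxed molecules of the two sides at PBE0-D3(BJ)/def2-SVP//B3LYP-D3(BJ)/def2-SVP in the gas phase.

Then the third level, again as single points. The result is a barrier of 13.9 kcal/mol in electronic energy above the separated molecules at M06-2X/6-311+G(d,p)//B3LYP-D3(BJ)/def2-SVP in the gas phase. For the step it yields a -46.8 kcal/mol reaction energy in electronic energy between the separate, relaxed molecules of the two sides at M06-2X/6-311+G(d,p)//B3LYP-D3(BJ)/def2-SVP in the gas phase. As for the shift, in electronic energy in the gas phase, the change from B3LYP-D3(BJ)/def2-SVP to M06-2X/6-311+G(d,p)//B3LYP-D3(BJ)/def2-SVP raises the barrier, counted from the separated molecules, by 3.6 kcal/mol.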